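We begin with the ring of atoms in which the bonds change, and we put the step on the board as drawn: `Clc1cccc([N:2]=[N+:7]=[N-:3])c1.CO/[CH:6]=[CH:5]/C=O>>CO[C@H:6]1[N:2](c2cccc(Cl)c2)[N:7]=[N:3][C@@H:5]1C=O`. At the saddle point the reacting atoms N2, N7, N3, C5 and C6 form a ring of five atoms. The step drawn here, read from left to right, is a 1,3-dipolar cycloaddition of an azide to an alkene. Let us read the structures slowly. N2 carries the benzene ring with its chlorine, C6 carries the methoxy group, and C5 carries the carbonyl group. Two bonds form, N2-C6 and N3-C5. C6-C5 drops to a single bond, and N2-N7 drops to a single bond as well.

The saddle point and the minima on both sides are optimised at B3LYP-D3(BJ)/def2-SVP in the gas phase, and every other level here is a single point on those geometries. How high is the barrier on these geometries? What does each other level give for this one saddle point, and for the reaction energy? How far does each barrier stand from the one at the geometry's own level?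

Energies are given in electronic energy at B3LYP-D3(BJ)/def2-SVP in the gas phase and a barrier is counted from the separated molecules, unless something else is named. For the step on the board the calculation gives a 13.3 kcal/mol barrier in electronic energy above the separated molecules at B3LYP-D3(BJ)/def2-SVP in the gas phase. We take the other levels one basis set after another. First we write down a 20.2 kcal/mol barrier in electronic energy above the separated molecules at B3LYP/6-31G(d)//B3LYP-D3(BJ)/def2-SVP in the gas phase. Next on the board comes a 19.2 kcal/mol barrier in electronic energy above the separated molecules at M06-2X/6-311+G(d,p)//B3LYP-D3(BJ)/def2-SVP in the gas phase. Beside it we put a 19.4 kcal/mol barrier in electronic energy above the separated molecules at ωB97X-D/6-311+G(d,p)//B3LYP-D3(BJ)/def2-SVP in the gas phase. Then we have a 17.9 kcal/mol barrier in electronic energy above the separated molecules at PBE0-D3(BJ)/def2-TZVP//B3LYP-D3(BJ)/def2-SVP in the gas phase. The last barrier we write down is a 20.0 kcal/mol barrier in electronic energy above the separated molecules at ωB97M-V/def2-TZVP//B3LYP-D3(BJ)/def2-SVP in the gas phase.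

Now the reaction energies, level by level in the same order. We open with a reaction energy of -20.4 kcal/mol in electronic energy between the separate, relaxed molecules of the two sides at B3LYP-D3(BJ)/def2-SVP in the gas phase. The first single point yields a reaction energy of -13.6 kcal/mol in electronic energy between the separate, relaxed molecules of the two sides at B3LYP/6-31G(d)//B3LYP-D3(BJ)/def2-SVP in the gas phase. Under it we write a reaction energy of -24.8 kcal/mol in electronic energy between the separate, relaxed molecules of the two sides at M06-2X/6-311+G(d,p)//B3LYP-D3(BJ)/def2-SVP in the gas phase. Then comes a reaction energy of -24.1 kcal/mol in electronic energy between the separate, relaxed molecules of the two sides at ωB97X-D/6-311+G(d,p)//B3LYP-D3(BJ)/def2-SVP in the gas phase. The next line holds a reaction energy of -22.0 kcal/mol in electronic energy between the separate, relaxed molecules of the two sides at PBE0-D3(BJ)/def2-TZVP//B3LYP-D3(BJ)/def2-SVP in the gas phase. The list closes with a reaction energy of -24.6 kcal/mol in electronic energy between the separate, relaxed molecules of the two sides at ωB97M-V/def2-TZVP//B3LYP-D3(BJ)/def2-SVP in the gas phase.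

We return to the barriers and set each one against the geometry's own level, keeping the order. On the first line of this list, in electronic energy in the gas phase, the change from B3LYP-D3(BJ)/def2-SVP to B3LYP/6-31G(d)//B3LYP-D3(BJ)/def2-SVP raises the barrier, counted from the separated molecules, by 6.9 kcal/mol. On the second line, in electronic energy in the gas phase, the change from B3LYP-D3(BJ)/def2-SVP to M06-2X/6-311+G(d,p)//B3LYP-D3(BJ)/def2-SVP raises the barrier, counted from the separated molecules, by 5.9 kcal/mol. On the third line, in electronic energy in the gas phase, the change from B3LYP-D3(BJ)/def2-SVP to ωB97X-D/6-311+G(d,p)//B3LYP-D3(BJ)/def2-SVP raises the barrier, counted from the separated molecules, by 6.1 kcal/mol. On the fourth line, in electronic energy in the gas phase, the change from B3LYP-D3(BJ)/def2-SVP to PBE0-D3(BJ)/def2-TZVP//B3LYP-D3(BJ)/def2-SVP raises the barrier, counted from the separated molecules, by 4.6 kcal/mol. And on the closing line of the board, in electronic energy in the gas phase, the change from B3LYP-D3(BJ)/def2-SVP to ωB97M-V/def2-TZVP//B3LYP-D3(BJ)/def2-SVP raises the barrier, counted from the separated molecules, by 6.7 kcal/mol.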